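`COC[C@H:5]1[CH:1]=[CH:4][CH2:9][N:6]=[N:8]1`

Question: what does exchanging the methoxymethyl group on C5 for a 3-furyl group do to the loss of dinitrogen from this six-membered ring?

Answer: the two reactants are `COC[C@H:5]1[CH:1]=[CH:4][CH2:9][N:6]=[N:8]1`, the methoxymethyl member, and `[CH:4]1=[CH:1][C@@H:5](c2ccoc2)[N:8]=[N:6][CH2:9]1`, the 3-furyl member. The varied group sits directly on C5, a reacting atom of the ring: C5 is bonded to N8, and that bond breaks. In the methoxymethyl member a saturated carbon stands between C5 and the ether oxygen. In the 3-furyl member a carbon of the furyl ring is bonded straight to C5. The other nitrogen, N6, is bonded to C9, a ring methylene carbon with no substituent. C5 is joined to C1 and C9 to C4, and C1 and C4 share the ring double bond. As drawn, C5-N8 and C9-N6 break, C5-C1 and C4-C9 rise to double bonds, C1-C4 drops to a single bond, N6-N8 rises to a triple bond, and the two nitrogens leave as dinitrogen. The group ends up on a diene, in `C=C/C=C\COC` and `C=C/C=C\c1ccoc1`.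

From these structures the forecaster reasoned that a group able to conjugate with the developing p orbital at C5 should lower the barrier. The 3-furyl ring was expected to overlap with that orbital. The methoxymethyl group would offer no such conjugation through its saturated carbon. The forecaster concluded that the 3-furyl member would have the lower barrier, and it expected a clear gap between the two members.

Barriers are counted from the reactant at its lowest located minimum; unless something else is named they are given in electronic energy, in the gas phase, at ωB97M-V/def2-TZVP//B3LYP-D3(BJ)/def2-SVP. On the ranking of the two members, the blind forecast that the 3-furyl member would have the lower barrier holds: the barrier in electronic energy above the reactant at its lowest located minimum at ωB97M-V/def2-TZVP//B3LYP-D3(BJ)/def2-SVP in the gas phase for the methoxymethyl member, 19.5 kcal/mol, is higher than that for the 3-furyl member, 12.9 kcal/mol. The blind forecast of 2.0 kcal/mol for the gap by which the 3-furyl member would lie below the other, both barriers taken in electronic energy above the reactant at its lowest located minimum at ωB97M-V/def2-TZVP//B3LYP-D3(BJ)/def2-SVP in the gas phase, came out 4.6 kcal/mol too small. In the calculation, the barrier in electronic energy above the reactant at its lowest located minimum at ωB97M-V/def2-TZVP//B3LYP-D3(BJ)/def2-SVP in the gas phase of the methoxymethyl member lies 6.6 kcal/mol above that of the 3-furyl member.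

Now to each member's transition state. By bond order is meant the Wiberg bond order in the IAO basis, by charge the IAO charge, at B3LYP-D3(BJ)/def2-SVP. The varied group stands on C5, and the bonds to ask about are C5-N8 and C9-N6. Taking these two bonds in the methoxymethyl member, C9-N6 and C5-N8 are about equally far along at the transition state of the methoxymethyl member. How evenly do the two breaking bonds change in each member? Here the synchronicity at the transition state of the methoxymethyl member, 0.97, is larger than that at the transition state of the 3-furyl member, 0.82. Set side by side, the two members are about the same in the mean share of their change in bond order that the two breaking bonds have made, the charge on C5, the charge on N6 and the charge on N8, all at the transition state. C9 is the ring carbon bonded to N6. At that atom, the charge on C9 at the transition state of the 3-furyl member, -0.20 e, is more positive than that at the transition state of the methoxymethyl member, -0.23 e.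

Where does the step end? Computed for the two sides, the reaction energy in electronic energy between the separate, relaxed molecules of the two sides at ωB97M-V/def2-TZVP//B3LYP-D3(BJ)/def2-SVP in the gas phase for the 3-furyl member, -39.5 kcal/mol, is lower than that for the methoxymethyl member, -34.9 kcal/mol. Finally, the calculation also has that the barrier in electronic energy above the reactant at its lowest located minimum at B3LYP-D3(BJ)/def2-SVP in the gas phase for the 3-furyl member, 8.5 kcal/mol, is lower than that for the methoxymethyl member, 15.6 kcal/mol.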